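`CC(C)O[C:2](=[O:9])[CH:7]=[C:1]=[O:5].C[C:10](CC(F)F)=[O:8]`

How high is the barrier of this step, when one saddle point seems to carry so many numbers?

Begin with the drawing. C2 carries the isopropoxy group and the carbonyl oxygen O9. C7 bears one hydrogen and links C2 to C1, the central ketene carbon, which bears O5. In the ketone, C10 carries O8, a methyl group and the difluoroethyl group. The step as drawn is `CC(C)O[C:2](=[O:9])[CH:7]=[C:1]=[O:5].C[C:10](CC(F)F)=[O:8]>>CC(C)O[C:2]1=[CH:7][C:1](=[O:5])[O:8][C@:10](C)(CC(F)F)[O:9]1`. Two bonds form, O9-C10 and C1-O8. C2-C7 gains double-bond character, while O9-C2, C7-C1 and C10-O8 each drop to a single bond. The product contains a ring of six atoms. As drawn, from left to right, this step is a [4+2] cycloaddition of an alpha-oxoketene with a carbonyl compound to a 1,3-dioxin-4-one.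

The forecaster reasoned that C1 should be a strong electrophile and that O8 should be a reasonable nucleophile. The forecaster pictured in-plane lone pairs meeting the in-plane ketene system, which should ease the approach. The forecaster expected the ester oxygen O9 to be a poorer nucleophile than a ketone oxygen, which would push the barrier up somewhat. For the reaction energy, the forecaster argued that the cumulene and the ketone carbonyl would give up pi bonds for two new carbon-oxygen single bonds, so the energy should fall clearly. The forecaster expected the loss of the ketone carbonyl and the new quaternary centre at C10 to temper that gain.

Now we need a convention: unless something else is named, an energy here is an electronic energy at ωB97M-V/def2-TZVP on geometries from B3LYP-D3(BJ)/def2-SVP in the gas phase, and a barrier is counted from the separated molecules. On that footing the calculation finds a barrier of 5.0 kcal/mol in electronic energy above the separated molecules at ωB97M-V/def2-TZVP//B3LYP-D3(BJ)/def2-SVP in the gas phase. The blind forecast of 14.0 kcal/mol for the barrier in electronic energy above the separated molecules at ωB97M-V/def2-TZVP//B3LYP-D3(BJ)/def2-SVP in the gas phase lies 9.0 kcal/mol over the calculated value.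

Now walk through the kinds of energy for the same saddle point. The next entry is a barrier of 6.9 kcal/mol in electronic energy with zero-point energy above the separated molecules at ωB97M-V/def2-TZVP//B3LYP-D3(BJ)/def2-SVP in the gas phase. Thermal terms then give a barrier of 6.2 kcal/mol in enthalpy above the separated molecules at ωB97M-V/def2-TZVP//B3LYP-D3(BJ)/def2-SVP in the gas phase.

The free energy of activation is the difference in free energy between the saddle point and the starting state at a given temperature and standard state. The harmonic treatment gives a barrier of 21.2 kcal/mol in free energy (harmonic, 1 atm) above the separated molecules at ωB97M-V/def2-TZVP//B3LYP-D3(BJ)/def2-SVP in the gas phase. Changing the standard state gives a barrier of 19.3 kcal/mol in free energy (harmonic, 1 M) above the separated molecules at ωB97M-V/def2-TZVP//B3LYP-D3(BJ)/def2-SVP in the gas phase. Treating the low modes separately gives a barrier of 21.7 kcal/mol in free energy (low modes after Grimme, 1 atm) above the separated molecules at ωB97M-V/def2-TZVP//B3LYP-D3(BJ)/def2-SVP in the gas phase. That treatment at the other standard state gives a barrier of 19.8 kcal/mol in free energy (low modes after Grimme, 1 M) above the separated molecules at ωB97M-V/def2-TZVP//B3LYP-D3(BJ)/def2-SVP in the gas phase.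

Then ask where the count starts. The two molecules can also meet in a complex, and that minimum is a zero of its own. From there the saddle point stands at a barrier of 11.9 kcal/mol in electronic energy above the complex of the two partners at ωB97M-V/def2-TZVP//B3LYP-D3(BJ)/def2-SVP in the gas phase. The same zero, with low modes treated separately, gives a barrier of 14.9 kcal/mol in free energy (low modes after Grimme, 1 atm) above the complex of the two partners at ωB97M-V/def2-TZVP//B3LYP-D3(BJ)/def2-SVP in the gas phase.

Last, see where the step leads. The geometry method arrives at a -9.8 kcal/mol reaction energy in electronic energy between the minima at the two ends of the path at B3LYP-D3(BJ)/def2-SVP in the gas phase. The single-point method gives a -9.6 kcal/mol reaction energy in electronic energy between the minima at the two ends of the path at ωB97M-V/def2-TZVP//B3LYP-D3(BJ)/def2-SVP in the gas phase. The two sides, taken apart, show a -16.8 kcal/mol reaction energy in electronic energy between the separate, relaxed molecules of the two sides at ωB97M-V/def2-TZVP//B3LYP-D3(BJ)/def2-SVP in the gas phase. The blind forecast of -22.0 kcal/mol for the reaction energy in electronic energy between the separate, relaxed molecules of the two sides at ωB97M-V/def2-TZVP//B3LYP-D3(BJ)/def2-SVP in the gas phase lies 5.2 kcal/mol under the calculated value.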